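The bonds that change can be read from `[H]/[O+]=[N:7]/[N:6]([C-:4]=C)[CH2:3]C>>C=[C:4](/[N:6]=[N:7]/O)[CH2:3]C`. The reactant is drawn with an ethyl group and a vinyl carbanion on one nitrogen, which also carries a protonated nitroso unit; the product is drawn as an alkene bearing the ethyl group and a hydroxy-substituted azo group. C3-C4 forms and C3-N6 breaks, a migration of the ethyl group from nitrogen to the neighbouring carbon.

Bond by bond, the Wiberg order (IAO basis, at B3LYP-D3(BJ)/def2-SVP) at the reactant end of the path, then at the transition state, then at the product end: C3-C4 0.01, 0.29, 1.01; C3-N6 0.93, 0.34, 0.02; N7-N6 1.44, 1.51, 1.79. C3 is the methylene carbon of the ethyl group, bound to the amine nitrogen N6 in the reactant and to the vinyl carbon C4 in the product; in the calculation, at the transition state C3-N6, which breaks, has gone through 64% of its change in bond order, the most among the bonds that form or break, and C3-C4, which forms, through 28%, the least. C3-N6 makes up 67% of the stretching of the two forming and breaking bonds in the transition state's imaginary mode (536i cm-1): the largest share.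

Atom by atom, the IAO charge, at B3LYP-D3(BJ)/def2-SVP, in e at the reactant end of the path, the transition state, the product end: C4 -0.16, 0.10, 0.11; C3 -0.14, -0.17, -0.25; N6 0.14, 0.01, -0.15; N7 -0.09, -0.14, 0.01. N6 is the nitrogen from which the ethyl group departs, and it stays bonded to C4 and to N7 on both sides of the drawing; among the labelled atoms N6 has become more negative by 0.13 e on the way to the transition state, more than any other. C4 is drawn in the reactant as the carbanion of the vinyl group, with the terminal methylene carbon beside it, and on the way to the transition state C4 has become more positive by 0.26 e: the largest such shift among the labelled atoms. Added up over the changing bonds that end at one atom, the Wiberg orders at the reactant end of the path, at the transition state and at the product end come to: N6 (C3-N6 and N7-N6): 2.37, 1.85, 1.81, at the transition state neither lowest nor highest by as much as 0.10. For this migration of the ethyl group from N6 to C4 the calculation gives a barrier of 39.8 kcal/mol in electronic energy above the minimum at the reactant end of the path at ωB97M-V/def2-TZVP//B3LYP-D3(BJ)/def2-SVP in the gas phase.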